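The bonds to be made and broken can be read from the reaction as drawn: `COC(=O)[c:3]1c(=O)o[cH:1][cH:7][cH:4]1.Br[CH:8]=[CH2:6]>>COC(=O)[C@@:3]12C(=O)O[C@@H:1]([CH:7]=[CH:4]1)[C@H:8](Br)[CH2:6]2`. Two bonds form, C3-C6 and C1-C8, and no bond is drawn as breaking. C3 carries the ester group and C1 carries the ring oxygen of `COC(=O)[c:3]1[cH:4][cH:7][cH:1]oc1=O`, while in `[CH2:6]=[CH:8]Br` bromine stands on C8 and C6 is the methylene end. C6-C8 drops to a single bond, C3-C4 drops to a single bond, C7-C1 drops to a single bond, and C4-C7 rises to a double bond. As drawn, from left to right, this step is a Diels-Alder reaction of a 2-pyrone with an alkene.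

Where does the energy of this step stand? The saddle point and the minima on both sides were optimised at B3LYP-D3(BJ)/def2-SVP in the gas phase, and every other level here is a single point on those geometries. Two questions are open. How high is the barrier at the geometry's own level, and what do the other levels give for it?

Barriers are counted from the separated molecules; unless something else is named they are given in electronic energy, in the gas phase, at B3LYP-D3(BJ)/def2-SVP. For this step, the calculation gives a 17.4 kcal/mol barrier above the separated molecules, in electronic energy at B3LYP-D3(BJ)/def2-SVP in the gas phase.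

Now the other levels, one after another. The first single point comes to a 28.2 kcal/mol barrier above the separated molecules, in electronic energy at B3LYP/def2-SVP//B3LYP-D3(BJ)/def2-SVP in the gas phase. The next stands at a 21.5 kcal/mol barrier above the separated molecules, in electronic energy at B3LYP-D3(BJ)/def2-TZVP//B3LYP-D3(BJ)/def2-SVP in the gas phase. A further functional with its own basis set yields an 18.6 kcal/mol barrier above the separated molecules, in electronic energy at M06-2X/6-31G(d)//B3LYP-D3(BJ)/def2-SVP in the gas phase. The remaining single point arrives at an 18.0 kcal/mol barrier above the separated molecules, in electronic energy at PBE0-D3(BJ)/def2-TZVP//B3LYP-D3(BJ)/def2-SVP in the gas phase.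

What does the reaction energy come to at these levels? The geometry's own level has a reaction energy of -26.7 kcal/mol between the separate, relaxed molecules of the two sides, in electronic energy at B3LYP-D3(BJ)/def2-SVP in the gas phase. The single points, in the same sequence, begin with a reaction energy of -17.0 kcal/mol between the separate, relaxed molecules of the two sides, in electronic energy at B3LYP/def2-SVP//B3LYP-D3(BJ)/def2-SVP in the gas phase. Next comes a reaction energy of -20.5 kcal/mol between the separate, relaxed molecules of the two sides, in electronic energy at B3LYP-D3(BJ)/def2-TZVP//B3LYP-D3(BJ)/def2-SVP in the gas phase. The third is a reaction energy of -33.3 kcal/mol between the separate, relaxed molecules of the two sides, in electronic energy at M06-2X/6-31G(d)//B3LYP-D3(BJ)/def2-SVP in the gas phase. The fourth is a reaction energy of -31.5 kcal/mol between the separate, relaxed molecules of the two sides, in electronic energy at PBE0-D3(BJ)/def2-TZVP//B3LYP-D3(BJ)/def2-SVP in the gas phase.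

How far does each barrier stand from that of the geometry's own level? The dispersion term comes up for the opening comparison: at B3LYP-D3(BJ)/def2-SVP, in electronic energy, the D3(BJ) dispersion term lowers the barrier, counted from the separated molecules, by 10.8 kcal/mol. For the change of basis set, going from B3LYP-D3(BJ)/def2-SVP to B3LYP-D3(BJ)/def2-TZVP//B3LYP-D3(BJ)/def2-SVP, in electronic energy in the gas phase, raises the barrier, counted from the separated molecules, by 4.1 kcal/mol. For the next level, going from B3LYP-D3(BJ)/def2-SVP to M06-2X/6-31G(d)//B3LYP-D3(BJ)/def2-SVP, in electronic energy in the gas phase, raises the barrier, counted from the separated molecules, by 1.2 kcal/mol. For the remaining level, going from B3LYP-D3(BJ)/def2-SVP to PBE0-D3(BJ)/def2-TZVP//B3LYP-D3(BJ)/def2-SVP, in electronic energy in the gas phase, moves the barrier, counted from the separated molecules, by 0.6 kcal/mol, which counts as about the same.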